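Which bonds change in the step `COC(=O)[C:8](/[CH:2]=[N:4]/C(F)F)=[N+:9]=[N-:3]>>COC(=O)[c:8]1[cH:2][n:4](C(F)F)[n:3][n:9]1`, and what stands on each of its two sides as drawn? The step drawn here, read from left to right, is a ring closure of an alpha-diazoimine to a 1,2,3-triazole.

N4-N3 is the one bond to be made, and no bond has to be broken: this new bond joins the imine nitrogen to the terminal nitrogen of the diazo group. In the same step, N4-C2 and C8-N9 drop to single bonds and C2-C8 gains double-bond character. The reactant is an open chain with formal charges on its diazo group. C8 is the diazo carbon, bonded to N9, which carries the formal positive charge, and N3 at the end of the group carries the formal negative charge. C8 also bears the methyl ester group and is joined to C2, the imine carbon, which has one hydrogen. C2 is double-bonded to N4, and N4 bears the difluoromethyl group. The product is a triazole, a five-membered ring with no formal charges. Its ring runs through C8, C2, N4, N3 and N9, with three adjacent nitrogens, and C2 is the one ring atom with a hydrogen.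

Only the level of the energy changes: the geometries are those of B3LYP-D3(BJ)/def2-SVP; each reaction energy is taken between the reactant and the product, each at its lowest located minimum; the energies are electronic, in the gas phase. The reaction energy of this step is -10.0 kcal/mol at B3LYP-D3(BJ)/def2-SVP, -14.0 kcal/mol at ωB97M-V/def2-TZVP; that is a shift of -4.0 kcal/mol. Within the class, over 92 counted steps, the median shift is -4.5 kcal/mol and eight of ten fall between -5.7 kcal/mol and -3.9 kcal/mol; this step, one of those counted, lies inside that span. Given a further step of the class, its reaction energy at B3LYP-D3(BJ)/def2-SVP less 4.5 kcal/mol stands for the one at ωB97M-V/def2-TZVP, with a margin of 1.2 kcal/mol, as far as that span reaches from the median; such a margin covers the move from one level to the other and says nothing of the error left at the second. On this step: -10.0 kcal/mol less 4.5 kcal/mol gives -14.5 kcal/mol; at ωB97M-V/def2-TZVP the calculation gives -14.0 kcal/mol; the difference, 0.5 kcal/mol, is inside the margin.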